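How much does the group on nitrogen change the barrier when these nitrones add to one and the same alkene?

Start with what is drawn, before any energy. Here is the reaction for the member with the (methoxycarbonyl)methyl group: `COC(=O)C[N+:9](=[CH2:4])[O-:6].CC[C:2](C)=[CH2:5]>>CC[C@:2]1(C)[O:6][N:9](CC(=O)OC)[CH2:4][CH2:5]1`. The dipole is the three-atom unit C4, N9, O6. C4 is a bare methylene end that carries hydrogens only, O6 carries the formal negative charge, and N9 carries the formal positive charge and the one substituent of the dipole. In the alkene `[CH2:5]=[C:2](C)CC`, C5 is likewise a bare methylene end, while C2 bears a methyl group and an ethyl group. So one reacting end of each partner is unsubstituted, and every group near the reacting atoms sits on C2 or on N9.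

Now see what has to happen. Two bonds form in every member: C4-C5 joins the two methylene ends, and O6-C2 joins the oxygen to the substituted alkene carbon. C4-N9 drops to a single bond, and so does C5-C2. At the transition state the reacting atoms form a ring of five atoms. The product `CC[C@@:2]1(C)[CH2:5][CH2:4][N:9](CC(=O)OC)[O:6]1` contains a saturated ring made of O6, N9, C4, C5 and C2, and its C2 keeps both the methyl and the ethyl group beside the ring oxygen.

The alkene stays the same throughout, and only the group on N9 changes. Four nitrones are compared: `[CH2:4]=[N+:9]([O-:6])CC(=O)OC` with the (methoxycarbonyl)methyl group, `[CH2:4]=[N+:9]([O-:6])CC` with ethyl, `C=CC[N+:9](=[CH2:4])[O-:6]` with allyl and `[CH2:4]=[N+:9]([O-:6])C1CC1` with cyclopropyl. That group stands on the middle atom of the dipole, one bond from C4 and one bond from O6, and it takes part in neither new bond. Three of the four are attached to N9 through a methylene carbon. Behind that carbon comes an ester group in the (methoxycarbonyl)methyl member, a methyl group in the ethyl member and a vinyl group in the allyl member. The cyclopropyl member stands apart as drawn, with a ring carbon bonded directly to N9.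

Suppose we reason from these drawings alone, the way a blind forecaster did. The forecaster reasoned that the alkyl-substituted alkene would act as the electron-rich partner. It argued that the main interaction would run from the occupied orbital of the alkene to the empty orbital of the nitrone. Anything that lowered that empty orbital should then speed up the reaction. The forecaster expected that an ester one carbon from nitrogen would pull inductively on both nitrone orbitals, and that this would give the lowest barrier. The forecaster judged that allyl would be somewhat more electron-poor than plain ethyl and would come slightly below it. Ethyl would be the neutral reference among the alkyl groups. The forecaster thought that cyclopropyl would donate through its bent ring orbitals and raise the nitrone orbitals; that should give it the highest barrier.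

Now to the calculation. For the energies, unless something else is named, barriers are counted from the separated molecules and given in electronic energy, in the gas phase, at ωB97M-V/def2-TZVP//B3LYP-D3(BJ)/def2-SVP. The blind forecast that the barriers would rise in the order the (methoxycarbonyl)methyl member, the allyl member, the ethyl member and the cyclopropyl member holds as far as the calculation tells them apart: in rising order of the barrier in electronic energy above the separated molecules at ωB97M-V/def2-TZVP//B3LYP-D3(BJ)/def2-SVP in the gas phase: the (methoxycarbonyl)methyl member, 11.8 kcal/mol, and the allyl member, 11.9 kcal/mol, about the same; the ethyl member, 13.6 kcal/mol; the cyclopropyl member, 15.7 kcal/mol. The four values span a range of 3.9 kcal/mol between the lowest and the highest value of the barrier in electronic energy above the separated molecules at ωB97M-V/def2-TZVP//B3LYP-D3(BJ)/def2-SVP in the gas phase in the series.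

Which other quantity changes from member to member beside the barrier? Take the reaction energy. In rising order of the reaction energy in electronic energy between the separate, relaxed molecules of the two sides at ωB97M-V/def2-TZVP//B3LYP-D3(BJ)/def2-SVP in the gas phase: the (methoxycarbonyl)methyl member, -39.4 kcal/mol; the allyl member, -36.8 kcal/mol, and the cyclopropyl member, -36.2 kcal/mol, and the ethyl member, -35.8 kcal/mol, about the same.

Next comes the saddle point itself, and there we need one definition. For what follows, by bond order is meant the Wiberg bond order in the IAO basis, by charge the IAO charge, at B3LYP-D3(BJ)/def2-SVP. The transition state is early in all four members.

Look at the two forming bonds, member by member. The optimised structures show C4-C5 at 2.17 Å and O6-C2 at 2.22 Å at the transition state of the (methoxycarbonyl)methyl member, and C4-C5 at 2.18 Å and O6-C2 at 2.20 Å at the transition state of the ethyl member. For the remaining two, the calculation has C4-C5 at 2.18 Å and O6-C2 at 2.20 Å at the transition state of the allyl member, and C4-C5 at 2.18 Å and O6-C2 at 2.18 Å at the transition state of the cyclopropyl member.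

Then ask about the atoms of the dipole that sit next to the varied group, one at a time. At the methylene end, the calculation assigns a charge of -0.18 e on C4 at the transition state of the (methoxycarbonyl)methyl member and a charge of -0.19 e on C4 at the transition state of the ethyl member. The remaining two carry a charge of -0.18 e on C4 at the transition state of the allyl member and a charge of -0.19 e on C4 at the transition state of the cyclopropyl member. The oxygen end comes next, with a charge of -0.47 e on O6 at the transition state of the (methoxycarbonyl)methyl member and a charge of -0.47 e on O6 at the transition state of the ethyl member. Its remaining values are a charge of -0.47 e on O6 at the transition state of the allyl member and a charge of -0.46 e on O6 at the transition state of the cyclopropyl member.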